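On seeing `CC(=O)[C:4]([C:9](C)=[O:2])=[C:8]=[O:5].CO[C:7]#[CH:3]>>CO[c:7]1[c:8](=[O:5])[c:4](C(C)=O)[c:9](C)[o:2][cH:3]1`, the forecaster thought first of C8, the central carbon of the ketene. The step drawn here, read from left to right, is a [4+2] cycloaddition of an alpha-oxoketene with an alkyne to a 4H-pyran-4-one. Partner A is `CC(=O)[C:4](=[C:8]=[O:5])[C:9](C)=[O:2]`, which bears O2, C4, O5, C8 and C9, and partner B is `[CH:3]#[C:7]OC`, which bears C3 and C7.

Let us read the board before we reason any further. C8 stands between C4 and O5, in two cumulated double bonds. C4 carries two acetyl groups, and O2 is the carbonyl oxygen of one of them. On the alkyne, C7 bears the methoxy group and C3 is the terminal carbon with its hydrogen. Two bonds must form: C8-C7 and O2-C3. The product as drawn has a six-membered ring.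

Now we follow the forecaster's reasoning. The forecaster reasoned that C8 should be the most electrophilic site of the ketene. It reasoned that the second acetyl group would pull density away from that carbon. The forecaster argued that the methoxy group would feed density toward C3 and leave C7 relatively positive. The forecaster judged that a bond from the flat ketene carbon should form readily, while the bond to the carbonyl oxygen would be the weaker one. The forecaster concluded that C8-C7 should be the tighter contact at the transition state, and that O2-C3 would stay considerably longer. On the height of the climb, the forecaster pictured a very reactive ketene meeting an electron-rich alkyne. That pairing should give a barrier under that of simple partners, and the need to bend the cumulene should raise it somewhat. The forecaster reasoned that the large release of energy on forming the ring should put the transition state early, with both new bonds still long.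

Now we turn to the calculation, and we begin with the shape of the path. The path has a single stage, and its saddle point carries a single imaginary frequency of 459i cm-1.

We look at the carbon-carbon contact, where the optimised structure has a C8-C7 distance of 2.03 Å at the transition state. The forecast of 2.12 Å for C8-C7 came out 0.09 Å too long, which counts as a hit.

Across the ring, the calculation has an O2-C3 distance of 2.19 Å. The forecast of 2.60 Å for O2-C3 came out 0.41 Å too long.

For comparison we write the finished ring beside these, with a C8-C7 distance of 1.49 Å at the product end of the path and an O2-C3 distance of 1.36 Å.

How far have the two bonds come? We need a yardstick for that: by bond order is meant the Wiberg bond order in the IAO basis, by charge the IAO charge, at B3LYP-D3(BJ)/def2-SVP. On this yardstick, the bond order of O2-C3 at the transition state, 0.20, is smaller than that of C8-C7, 0.35. C8-C7 has covered 34% of the way to its product bond order at the transition state, and O2-C3 has covered 19% of the way to its product bond order. On average the two forming bonds stand at 27% of their change in bond order. The blind forecast that the transition state would be early holds: this is an early transition state.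

The motion across the saddle point deserves a line on the board too. C8-C7 makes up 78% of the stretching of the two forming bonds in the imaginary mode, and O2-C3 makes up 22% of the stretching of the two forming bonds in the imaginary mode.

The other bonds of the ring are changing as well, and the saddle point has C4-C8 with a bond order of 1.33 at the transition state, C9-C4 with a bond order of 1.15 and O2-C9 with a bond order of 1.63. The former ketene carbonyl and the former alkyne appear as C8-O5 with a bond order of 1.98 and C3-C7 with a bond order of 2.30.

Before we write down any energy, we fix the convention: the level is ωB97M-V/def2-TZVP//B3LYP-D3(BJ)/def2-SVP in the gas phase and the energies are given in electronic energy, unless something else is named; a barrier is counted from the separated molecules.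

We start with the orbitals of the separated partners. The gap from the HOMO of partner A to the LUMO of partner B at B3LYP-D3(BJ)/def2-SVP, 8.5 eV, is larger than the gap from the HOMO of partner B to the LUMO of partner A at B3LYP-D3(BJ)/def2-SVP, 4.6 eV. At the saddle point the electrons have shifted accordingly: partner B has given up 0.15 e of charge at the transition state, and partner A has taken up 0.15 e of charge at the transition state.

Next we take the two ends of the step, which are separated by a reaction energy in electronic energy between the separate, relaxed molecules of the two sides at ωB97M-V/def2-TZVP//B3LYP-D3(BJ)/def2-SVP in the gas phase that comes to -58.0 kcal/mol.

Then we split the climb into its parts. The electronic distortion energy of partner A at B3LYP-D3(BJ)/def2-SVP in the gas phase, 16.8 kcal/mol, is larger than that of partner B, 10.9 kcal/mol. Against these two costs we set an electronic interaction energy of -11.0 kcal/mol between the two distorted partners at the transition state at B3LYP-D3(BJ)/def2-SVP in the gas phase. The 16.8 kcal/mol of electronic energy to distort partner A, the 10.9 kcal/mol of electronic energy to distort partner B and the electronic interaction energy of -11.0 kcal/mol between them add up to the barrier of 16.7 kcal/mol in electronic energy above the separated molecules at B3LYP-D3(BJ)/def2-SVP in the gas phase.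

That brings us to the number we came for, a barrier of 24.5 kcal/mol in electronic energy above the separated molecules at ωB97M-V/def2-TZVP//B3LYP-D3(BJ)/def2-SVP in the gas phase. The blind forecast of 14.0 kcal/mol for the barrier in electronic energy above the separated molecules at ωB97M-V/def2-TZVP//B3LYP-D3(BJ)/def2-SVP in the gas phase came out 10.5 kcal/mol too low.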